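A forecaster was shown the structures of this step, the bonds that change, the level and the medium; it was shown no number of the calculation. The reaction before it was `COC(=O)[C:3]#[N+:2][S-:6].CO[C:9]1=[CH:1]CCC1=O>>COC(=O)[C:3]1=[N:2][S:6][C@:9]2(OC)C(=O)CC[C@H:1]12`. The step drawn here, read from left to right, is a 1,3-dipolar cycloaddition of a nitrile sulfide to an alkene. Partner A is `COC(=O)[C:3]#[N+:2][S-:6]`, which bears N2, C3 and S6, and partner B is `CO[C:9]1=[CH:1]CCC1=O`, which bears C1 and C9.

In partner A, C3 carries the ester group and is triply bonded to N2, and N2 carries S6. Partner B is a five-membered ring with a ketone. C9 carries a methoxy group, lies next to the ketone carbon and is doubly bonded to C1. The product adds a second five-membered ring, fused to the first. Bonds C3-C1 and S6-C9 form; C3-N2 drops to a double bond and C1-C9 drops to a single bond.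

The forecaster reasoned that the ester group on C3 would make partner A the electron-poor acceptor. It reasoned that the methoxy group on C9 would feed electron density into the double bond of partner B. The forecaster expected the largest donor coefficient on C1. It thought that this coefficient would pair naturally with the carbon end of the dipole at C3. That pairing should give C3-C1 the tighter of the two distances. The forecaster argued that sulfur should reach C9 at a considerably longer distance, since a sulfur bond would be long and C9 would turn quaternary. The forecaster thought that the reactive dipole and the donor-acceptor pairing would lower the barrier. It expected the new quaternary centre at C9 and the lost conjugation of the enone to push the barrier back up. The forecaster judged that the balance of these effects would fix one figure for the barrier. The forecaster reasoned that a reactive dipole and a strongly exothermic product would still leave enough bonding to call the transition state central.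

The first question is how high the climb is. Energies are given in electronic energy with zero-point energy at ωB97M-V/def2-TZVP//B3LYP-D3(BJ)/def2-SVP in the gas phase, unless something else is named, and a barrier is counted from the separated molecules. The calculation arrives at a barrier in electronic energy with zero-point energy above the separated molecules at ωB97M-V/def2-TZVP//B3LYP-D3(BJ)/def2-SVP in the gas phase that comes to 6.0 kcal/mol. The blind forecast of 13.0 kcal/mol for the barrier in electronic energy with zero-point energy above the separated molecules at ωB97M-V/def2-TZVP//B3LYP-D3(BJ)/def2-SVP in the gas phase lies 7.0 kcal/mol over the calculated value. For the whole step the calculation has a reaction energy of -49.6 kcal/mol in electronic energy with zero-point energy between the separate, relaxed molecules of the two sides at ωB97M-V/def2-TZVP//B3LYP-D3(BJ)/def2-SVP in the gas phase.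

Reaching the saddle point deforms both partners. The electronic distortion energy of partner B at B3LYP-D3(BJ)/def2-SVP in the gas phase, 4.2 kcal/mol, is smaller than that of partner A, 9.1 kcal/mol. Against this stands an electronic interaction energy of -16.1 kcal/mol between the two distorted partners at the transition state at B3LYP-D3(BJ)/def2-SVP in the gas phase. The frontier orbitals of the two partners come next. The gap from the HOMO of partner A to the LUMO of partner B at B3LYP-D3(BJ)/def2-SVP, 5.2 eV, is larger than the gap from the HOMO of partner B to the LUMO of partner A at B3LYP-D3(BJ)/def2-SVP, 3.9 eV.

The geometry of the saddle point concerns the two forming bonds. The optimised structure has C3-C1 measuring 2.24 Å at the transition state. The forecast of 2.20 Å for C3-C1 is 0.04 Å shorter than the calculated value and counts as a hit. On the sulfur side the structure has S6-C9 measuring 3.16 Å. The forecast of 2.60 Å for S6-C9 is 0.56 Å shorter than the calculated value. The other end of the path gives the reference, with C3-C1 measuring 1.52 Å at the product end of the path and S6-C9 measuring 1.92 Å.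

The electrons shared between these atoms are the next concern. Bond orders are Wiberg bond orders in the IAO basis and charges are IAO charges, at B3LYP-D3(BJ)/def2-SVP. The saddle point has C3-C1 with a bond order of 0.26 at the transition state and S6-C9 with a bond order of 0.10. The two multiple bonds stand at C3-N2 with a bond order of 2.13 and C1-C9 with a bond order of 1.49. Charge also passes between the partners: partner B has given up 0.05 e of charge at the transition state, and partner A has taken up 0.05 e of charge at the transition state. Measured against the product, C3-C1 has covered 26% of the way to its product bond order at the transition state, and S6-C9 has covered 11% of the way to its product bond order. The two forming bonds have made 18% of their change in bond order on average. The blind forecast that the transition state would be central does not hold: this is an early transition state.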